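`CC(=O)[CH:1]=[N+:7]=[N-:8].COC[CH:3]=[CH2:5]`

Two bonds have to be made in this reaction: C1-C5 forms and N8-C3 forms. No bond is broken outright. The partners are the diazo compound `CC(=O)[CH:1]=[N+:7]=[N-:8]` and the allyl ether `COC[CH:3]=[CH2:5]`, and the whole change, with labels on the reacting atoms, is `CC(=O)[CH:1]=[N+:7]=[N-:8].COC[CH:3]=[CH2:5]>>COC[C@H:3]1[N:8]=[N:7][C@H:1](C(C)=O)[CH2:5]1`. In the diazo compound, C1 carries one hydrogen and the acetyl group and is doubly bonded to N7, which bears a formal positive charge. N8 is the terminal nitrogen and bears the formal negative charge. In the alkene, C5 is the unsubstituted methylene end, and C3 carries the methoxymethyl group. The three-atom chain from C1 over N7 to N8 is joined at both of its ends to the two alkene carbons, so a ring closes. The product `COC[C@@H:3]1[CH2:5][C@@H:1](C(C)=O)[N:7]=[N:8]1` is a ring of five atoms in which the two nitrogens are doubly bonded to each other. As drawn, C1-N7 drops to a single bond and C5-C3 drops to a single bond. The acetyl group stays on C1 and the methoxymethyl group stays on C3, and both of these carbons are stereocentres in the product. At the transition state the reacting atoms form a ring of five atoms, and the carbonyl of the acetyl group is turned s-trans to the C1-N7 bond.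

Several things are left open by the drawn structures. How many stages does the path have? Where on it does the transition state lie? Which of the two new bonds has come further there? How high is the barrier?

Two conventions are needed for what comes next. On the bonds, by bond order is meant the Wiberg bond order in the IAO basis, by charge the IAO charge. On the energies, energies are given in electronic energy at B3LYP-D3(BJ)/def2-SVP in the gas phase, unless something else is named, and a barrier is counted from the complex of the two partners.

As to the number of stages, the path has a single stage. The path is followed from the reactant end, and the thing to look at there is the pair of distances between the ends of the diazo chain and the two alkene carbons. In the calculation, 2% into the stretch of the path in which the bonds change, the electronic energy at B3LYP-D3(BJ)/def2-SVP in the gas phase stands at 9.4 kcal/mol above the complex of the two partners; C1-C5 is 2.63 Å long (bond order 0.06), N8-C3 is 2.60 Å long (0.05).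

The next question is where the top of the profile lies. Along this coordinate, the transition state lies at 40% of the stretch of the path in which the bonds change. In terms of the bond changes, judged by how far the bond changes have come, the transition state is early. For the two new bonds, at the transition state, C1-C5 and N8-C3 are about equally far along.

The height of this saddle point is the barrier. The optimised structures yield a barrier in electronic energy above the complex of the two partners at B3LYP-D3(BJ)/def2-SVP in the gas phase that comes to 20.2 kcal/mol. A single-point energy on the same geometries leads to a barrier in electronic energy above the complex of the two partners at ωB97M-V/def2-TZVP//B3LYP-D3(BJ)/def2-SVP in the gas phase that comes to 22.1 kcal/mol.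

Beyond the saddle point, the same two distances and their bond orders remain the quantities to watch, now on the product side of the profile. How far has each of the new bonds come at the middle of the stretch, and what is the energy there? Computed for this place on the path, 50% into the stretch of the path in which the bonds change, the electronic energy at B3LYP-D3(BJ)/def2-SVP in the gas phase stands at 18.6 kcal/mol above the complex of the two partners; C1-C5 is 2.08 Å long (bond order 0.53), N8-C3 is 2.13 Å long (0.46).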